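Exam question: for the step `C[C@H:7]([C:3](C(=O)C(F)(F)F)=[O:5])[Si:2](C)(C)C>>C/[CH:7]=[C:3](\C(=O)C(F)(F)F)[O:5][Si:2](C)(C)C`, how high is the barrier, how long are the two changing bonds to silicon at the transition state, and where on the path does that transition state stand?

A forecaster could see the two structures, the bonds that change, the level, the medium and what was asked, and could see no number of the calculation. The step drawn here, read from left to right, is a 1,3-shift of a silyl group from carbon to oxygen.

The drawing alone settles which atoms are involved. In the reactant, C7 carries a methyl group, a hydrogen and the trimethylsilyl group, whose silicon is Si2. C7 is joined to C3, and C3 is the carbonyl carbon that holds O5. C3 also bears the trifluoroacetyl group, which stays in place on both sides of the arrow. In the product, Si2 is bonded to O5, and C7 and C3 are joined by a double bond. Si2-O5 forms and Si2-C7 breaks in the same step. C7-C3 rises to a double bond and C3-O5 drops to a single bond.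

What could a reader of those structures say about the barrier and the transition state? The forecaster pictured silicon as transiently hypervalent, and mistakenly put the departing carbon and the arriving oxygen in roughly apical positions, though both are bonded to C3 and so at most one can be apical. It reasoned that silicon would tolerate such an arrangement well and that this would make a concerted shift feasible. It thought the acute angles forced on silicon and C3 would add to the cost. The forecaster expected the trade of a silicon-carbon bond for a much stronger silicon-oxygen bond to drive the step. The forecaster reasoned that the trifluoroacetyl group would reinforce this drive through conjugation with the new enol ether. It argued that the same group would make O5 a slightly weaker nucleophile toward silicon, but it judged that the group would also stabilize the enolate-like fragment. The forecaster concluded that the net effect would be a barrier below that of a simple alkyl ketone. From these arguments it guessed one figure for the barrier. For the transition state, the forecaster expected a silicon-carbon bond stretched from its normal length and a silicon-oxygen bond still noticeably longer than a finished bond. It guessed a figure for each of the two distances as well. It expected the overall position of the transition state to be central.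

The calculation takes up the same questions in turn, geometry before energy. The optimised reactant has Si2-C7 at 1.95 Å at the reactant end of the path, and the optimised product has Si2-O5 at 1.71 Å at the product end of the path. The path has a single stage.

For the bond to oxygen, the saddle point has Si2-O5 at 2.07 Å at the transition state; the forecast of 1.95 Å for Si2-O5 is 0.12 Å shorter than the calculated value and counts as a hit. The bond to carbon in the same structure stands at Si2-C7 at 2.30 Å. The forecast of 2.25 Å for Si2-C7 is 0.05 Å shorter than the calculated value and counts as a hit.

For the position on the path, by bond order is meant the Wiberg bond order in the IAO basis, by charge the IAO charge, at B3LYP-D3(BJ)/def2-SVP. The saddle point has Si2-O5 with a bond order of 0.34 at the transition state and Si2-C7 with a bond order of 0.34. The carbon skeleton and its oxygen show C7-C3 with a bond order of 1.37 and C3-O5 with a bond order of 1.37. The reactant minimum carries O5 with a charge of -0.39 e at the reactant end of the path, and the saddle point carries O5 with a charge of -0.51 e at the transition state. Silicon appears as Si2 with a charge of 1.11 e at the reactant end of the path and as Si2 with a charge of 1.19 e at the transition state. Si2-O5 stands at 45% of its change in bond order, and Si2-C7 stands at 56% of its change in bond order. The two forming and breaking bonds have made 50% of their change in bond order on average, with a synchronicity of 0.89 at the transition state. The blind forecast that the transition state would be central holds: the saddle point is central.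

Energies come last. Barriers are counted from the minimum at the reactant end of the path; unless something else is named they are given in free energy (harmonic, 1 atm), in the gas phase, at ωB97M-V/def2-TZVP//B3LYP-D3(BJ)/def2-SVP. The step as a whole has a reaction energy in free energy (harmonic, 1 atm) between the minima at the two ends of the path at ωB97M-V/def2-TZVP//B3LYP-D3(BJ)/def2-SVP in the gas phase that comes to -19.4 kcal/mol. Going from the gas phase to the SMD (solvation model based on density) continuum model of acetonitrile at B3LYP-D3(BJ)/def2-SVP, in electronic energy, moves the barrier, counted from the reactant at its lowest located minimum, by 0.2 kcal/mol, which counts as about the same. Going from the gas phase to the SMD (solvation model based on density) continuum model of toluene at B3LYP-D3(BJ)/def2-SVP, in electronic energy, moves the barrier, counted from the reactant at its lowest located minimum, by 0.1 kcal/mol, which counts as about the same. For the height of the saddle point itself, keeping the structures of the saddle point and of the minima on both sides as B3LYP-D3(BJ)/def2-SVP gave them, the barrier in free energy (harmonic, 1 atm) above the minimum at the reactant end of the path in the gas phase is 30.7 kcal/mol at B3LYP-D3(BJ)/def2-SVP, 28.9 kcal/mol at B3LYP/6-31G(d), 29.1 kcal/mol at PBE0-D3(BJ)/def2-SVP, 32.5 kcal/mol at ωB97X-D/def2-SVP and 28.0 kcal/mol at ωB97M-V/def2-TZVP. The blind forecast of 27.0 kcal/mol for the barrier in free energy (harmonic, 1 atm) above the minimum at the reactant end of the path at ωB97M-V/def2-TZVP//B3LYP-D3(BJ)/def2-SVP in the gas phase lies 1.0 kcal/mol under the calculated value and counts as a hit.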